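What happens to the barrier of this ring closure when the alkyne carries a trifluoromethoxy group in place of a benzyl group?

Let us begin with what the drawing shows. The trifluoromethoxy member runs as `[CH:8]#[N+:4][CH2-:2].FC(F)(F)OC[C:5]#[CH:7]>>FC(F)(F)OC[C:5]1=[CH:7][CH2:2][N:4]=[CH:8]1`. The partner `[CH:8]#[N+:4][CH2-:2]` is the same in both reactions, and it brings its two ends, C2 and C8, to the triple bond. The alkyne carbon C7 bears a hydrogen, and the alkyne carbon C5 bears a methylene group. Two bonds form, C2-C7 and C8-C5, and the product `FC(F)(F)OCC1=CCN=C1` holds a five-membered ring.

Now compare the two alkynes. In `[CH:7]#[C:5]COC(F)(F)F` the methylene on C5 carries the trifluoromethoxy group, and in `[CH:7]#[C:5]CCc1ccccc1` it carries a benzyl group. The varied group therefore stands on the carbon next to C5, one atom beyond the atoms that gain bonds.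

What could one say from these structures alone? The forecaster reasoned that the three-atom partner would be electron-rich. It expected the barrier to depend mainly on how low the alkyne's empty orbital lies. It reasoned that the benzyl member would carry a plain alkyl substituent at C5 with a weak donating effect. That substituent should make the alkyne a marginally poorer partner. The trifluoromethoxy group should pull electron density away through the intervening carbon and lower the empty orbital. The saturated carbon between the oxygen and C5 was thought to weaken this pull. The forecaster concluded that the trifluoromethoxy member would have the lower barrier, and it guessed the size of the gap.

Barriers are counted from the separated molecules; unless something else is named they are given in electronic energy, in the gas phase, at ωB97M-V/def2-TZVP//B3LYP-D3(BJ)/def2-SVP. The blind forecast that the trifluoromethoxy member would have the lower barrier holds: the barrier in electronic energy above the separated molecules at ωB97M-V/def2-TZVP//B3LYP-D3(BJ)/def2-SVP in the gas phase for the benzyl member, 8.0 kcal/mol, is higher than that for the trifluoromethoxy member, 5.2 kcal/mol. On the size of the gap, the blind forecast of 1.5 kcal/mol for the gap by which the trifluoromethoxy member would lie below the other, both barriers taken in electronic energy above the separated molecules at ωB97M-V/def2-TZVP//B3LYP-D3(BJ)/def2-SVP in the gas phase, came out 1.3 kcal/mol too small, which counts as a hit. In the calculation, the barrier in electronic energy above the separated molecules at ωB97M-V/def2-TZVP//B3LYP-D3(BJ)/def2-SVP in the gas phase of the trifluoromethoxy member lies 2.8 kcal/mol below that of the benzyl member.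

Each member's transition state comes next. Charges are IAO charges and bond orders are Wiberg bond orders in the IAO basis, at B3LYP-D3(BJ)/def2-SVP. The transition state is early in both members, and the two members are about the same in the mean share of their change in bond order that the two forming bonds have made and the charge on C5, all at the transition state.

Where do the two members differ? The next question is how evenly C8-C5 and C2-C7 form. C2-C7 and C8-C5 are about equally far along at the transition state of the benzyl member. Set side by side, the synchronicity at the transition state of the trifluoromethoxy member, 0.89, is smaller than that at the transition state of the benzyl member, 0.96.

Then come the charges on the atoms that take the new bonds. At C8, the atom that bonds to C5, the charge on C8 at the transition state of the benzyl member, -0.11 e, is more positive than that at the transition state of the trifluoromethoxy member, -0.14 e. C2 and C7 meet in the other new bond: the charge on C2 at the transition state of the trifluoromethoxy member, -0.21 e, is more positive than that at the transition state of the benzyl member, -0.24 e, and the charge on C7 at the transition state of the benzyl member, -0.27 e, is more negative than that at the transition state of the trifluoromethoxy member, -0.24 e.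

The step ends at the ring product, and the reaction energy in electronic energy between the separate, relaxed molecules of the two sides at ωB97M-V/def2-TZVP//B3LYP-D3(BJ)/def2-SVP in the gas phase for the trifluoromethoxy member, -97.6 kcal/mol, is lower than that for the benzyl member, -95.5 kcal/mol. Finally, the two barriers once more: the barrier in electronic energy above the separated molecules at B3LYP-D3(BJ)/def2-SVP in the gas phase for the trifluoromethoxy member, 2.9 kcal/mol, is lower than that for the benzyl member, 5.4 kcal/mol.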